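Groups at the reacting atoms, as drawn, for my own later reference. On the left stands `C[N+:8](=[CH2:4])[CH2-:2]`: N8 carries a methyl group and a formal positive charge, and it is bonded to two methylene carbons, C4 by a double bond and C2, which has the formal negative charge, by a single bond. Next to it stands `CC(=O)N[CH:3]=[CH2:9]`, where C3 carries one hydrogen and the acetamido group, attached through the amide nitrogen, and C9 is the methylene end of the carbon-carbon double bond. On the right stands `CC(=O)N[C@H:3]1[CH2:2][N:8](C)[CH2:4][CH2:9]1`, a saturated ring of five atoms with a methyl group on its nitrogen and an acetamido group on one ring carbon.

The step drawn here, read from left to right, is a 1,3-dipolar cycloaddition of an azomethine ylide to an alkene.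

Two new bonds appear on the product side. C4-C9 forms, linking the methylene carbon of the old double bond to nitrogen with the methylene end of the alkene. C2-C3 forms, linking the carbon with the negative charge to the carbon with the acetamido group. C4-N8 drops to a single bond, and C9-C3 drops to a single bond. The formal charges on N8 and C2 are gone in the product. C3 is now a stereocentre, drawn with a defined configuration, and its four substituents are hydrogen, the acetamido group, C2 and C9.

The energies are electronic, in the gas phase; by reaction energy is meant the difference between the separate, relaxed molecules of the two sides; both levels are run on one set of geometries, from B3LYP-D3(BJ)/def2-SVP. This step's reaction energy is -60.8 kcal/mol at B3LYP/def2-SVP and -67.0 kcal/mol at B3LYP-D3(BJ)/def2-SVP: a shift of -6.2 kcal/mol. For this class (449 counted steps), the shift has a median of -8.0 kcal/mol, eight of ten from -9.3 kcal/mol to -6.5 kcal/mol; this step, one of those counted, lies over that span. For a further step in this class, take 8.0 kcal/mol off the value at B3LYP/def2-SVP, and the result estimates that step's reaction energy at B3LYP-D3(BJ)/def2-SVP, allowing 1.5 kcal/mol (how far that span reaches from its median); the margin is on the shift between the two levels alone, not on how accurate either level is. For this step the rule yields -60.8 kcal/mol less 8.0 kcal/mol, that is -68.8 kcal/mol; the value computed at B3LYP-D3(BJ)/def2-SVP is -67.0 kcal/mol; the difference, 1.8 kcal/mol, is outside the margin.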